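`c1ccc(-[c:9]2[n:1][n:8][cH:11][n:3][n:6]2)nc1.C[C:4]#[CH:7]`

Start with what sits on the reacting atoms. The six-membered ring holds four nitrogens and two carbons. C9 carries a pyridine ring, and C11 carries a hydrogen. In the propyne partner, C4 carries the methyl group and C7 a hydrogen. Written out, the step is `c1ccc(-[c:9]2[n:1][n:8][cH:11][n:3][n:6]2)nc1.C[C:4]#[CH:7]>>C[C:4]1=[CH:7][C@@:9]2(c3ccccn3)[N:1]=[N:8][C@@H:11]1[N:3]=[N:6]2`.

As drawn, from left to right, this step is a Diels-Alder reaction of an azine with an alkyne.

Two bonds form, C9-C7 and C11-C4. The triple bond C7-C4 becomes a double bond in the adduct, while N1-N8 and N6-N3 rise to double bonds.

From these structures the forecaster reasoned that the pyridine ring on C9 would narrow the orbital gap to the alkyne. The methyl group on C4 should raise the filled orbital of the alkyne slightly. The forecaster argued that the linear alkyne carbons must bend and that this would cost energy. The forecaster expected the trade of two pi bonds for two new sigma bonds to drive the step. It reasoned that the bridged shape of the adduct would temper the energy released.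

Time to put energies on this. Here the level is ωB97M-V/def2-TZVP//B3LYP-D3(BJ)/def2-SVP in the gas phase, energies are told in electronic energy and a barrier is measured from the separated molecules, save where something else is named. The climb to the saddle point comes out as a barrier that comes to 15.2 kcal/mol above the separated molecules, in electronic energy at ωB97M-V/def2-TZVP//B3LYP-D3(BJ)/def2-SVP in the gas phase. The blind forecast of 18.0 kcal/mol for the barrier in electronic energy above the separated molecules at ωB97M-V/def2-TZVP//B3LYP-D3(BJ)/def2-SVP in the gas phase proved 2.8 kcal/mol too high.

A chemist planning a reaction will want to know what that figure becomes in other kinds of energy. Zero-point energy gives a barrier that comes to 16.4 kcal/mol above the separated molecules, in electronic energy with zero-point energy at ωB97M-V/def2-TZVP//B3LYP-D3(BJ)/def2-SVP in the gas phase. Enthalpy comes in at a barrier that comes to 15.6 kcal/mol above the separated molecules, in enthalpy at ωB97M-V/def2-TZVP//B3LYP-D3(BJ)/def2-SVP in the gas phase.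

The free energy of activation is the free-energy gap between the starting point and the saddle point, the quantity that goes into the rate of a step. For this step the calculation has a barrier that comes to 28.7 kcal/mol above the separated molecules, in free energy (harmonic, 1 atm) at ωB97M-V/def2-TZVP//B3LYP-D3(BJ)/def2-SVP in the gas phase. Treating the low modes after Grimme brings a barrier that comes to 28.8 kcal/mol above the separated molecules, in free energy (low modes after Grimme, 1 atm) at ωB97M-V/def2-TZVP//B3LYP-D3(BJ)/def2-SVP in the gas phase. Changing the standard state brings a barrier that comes to 26.8 kcal/mol above the separated molecules, in free energy (harmonic, 1 M) at ωB97M-V/def2-TZVP//B3LYP-D3(BJ)/def2-SVP in the gas phase. With both treatments in place the figure is a barrier that comes to 26.9 kcal/mol above the separated molecules, in free energy (low modes after Grimme, 1 M) at ωB97M-V/def2-TZVP//B3LYP-D3(BJ)/def2-SVP in the gas phase.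

So far the count has started from the separated molecules. The two partners also form a complex at the reactant end of the path, and that minimum is a starting point of its own. Counting from it gives a barrier that comes to 20.6 kcal/mol above the complex of the two partners, in electronic energy at ωB97M-V/def2-TZVP//B3LYP-D3(BJ)/def2-SVP in the gas phase. The same starting point in free energy gives a barrier that comes to 24.1 kcal/mol above the complex of the two partners, in free energy (harmonic, 1 atm) at ωB97M-V/def2-TZVP//B3LYP-D3(BJ)/def2-SVP in the gas phase.

The two zeros can also be set side by side. Counted from the complex of the two partners the barrier in electronic energy at B3LYP-D3(BJ)/def2-SVP in the gas phase is 7.1 kcal/mol higher than counted from the separated molecules. One caution: in a basis of this size each partner borrows the other's basis functions once the two are close, which lowers the complex and the transition state by a few kcal/mol against the separated molecules (basis-set superposition).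

That leaves where the step leads. The path ends with a reaction energy of -35.9 kcal/mol between the minima at the two ends of the path, in electronic energy at ωB97M-V/def2-TZVP//B3LYP-D3(BJ)/def2-SVP in the gas phase. The smaller basis gives a reaction energy of -33.4 kcal/mol between the minima at the two ends of the path, in electronic energy at B3LYP-D3(BJ)/def2-SVP in the gas phase. The two sides show a reaction energy of -41.3 kcal/mol between the separate, relaxed molecules of the two sides, in electronic energy at ωB97M-V/def2-TZVP//B3LYP-D3(BJ)/def2-SVP in the gas phase. The blind forecast of -30.0 kcal/mol for the reaction energy in electronic energy between the separate, relaxed molecules of the two sides at ωB97M-V/def2-TZVP//B3LYP-D3(BJ)/def2-SVP in the gas phase proved 11.3 kcal/mol too high.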